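`[CH2:2]=[O+:6][O-:5].N#Cc1ccc([CH:8]=[CH2:1])cc1>>N#Cc1ccc([C@H:8]2[O:5][O:6][CH2:2][CH2:1]2)cc1`

`[CH2:2]=[O+:6][O-:5].FC(F)(F)C(F)(F)[CH:8]=[CH2:1]>>FC(F)(F)C(F)(F)[C@@H:8]1[O:5][O:6][CH2:2][CH2:1]1`

The pair shown is made of two reactions of a single class: from left to right as drawn, a 1,3-dipolar cycloaddition of a carbonyl oxide to an alkene each time.

The single change between the two reactions is the group on C8: a 4-cyanophenyl group in the 4-cyanophenyl member, a pentafluoroethyl group in the pentafluoroethyl member. The left-hand side of each member holds two molecules. One is the same in both: the carbonyl oxide, a chain of the methylene carbon C2, the central oxygen O6 with a formal positive charge, and the terminal oxygen O5 with a formal negative charge. The other is the alkene, whose methylene end C1 is double-bonded to C8. The right-hand side of each member is one molecule, with a saturated five-membered ring that holds two neighbouring oxygen atoms. On that side, C2-C1 and O5-C8 are new bonds, C2-O6 drops to a single bond, C1-C8 drops to a single bond, and the formal charges on O6 and O5 are gone. On the left-hand side the group is bonded directly to C8, an atom of the alkene double bond; on the right-hand side it is bonded directly to C8, a ring carbon that carries O5 and C1. In the 4-cyanophenyl member the cyano group stands on the benzene ring, para to C8. In the pentafluoroethyl member a difluoromethylene carbon is the atom bonded to C8.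

Reactants and products keep their gas-phase structures, and the solvent model is applied to these in a single-point calculation; which member has the lower, that is the more negative, reaction energy is said only for differences above 1.0 kcal/mol; the level B3LYP-D3(BJ)/def2-SVP and electronic energy are common to the four reaction energies; either member's reaction energy is a difference between the separate, relaxed molecules of the two sides: right-hand side less left-hand side.

Taken in the gas phase, the reaction energy is -65.8 kcal/mol in the 4-cyanophenyl member's case and -68.6 kcal/mol in the pentafluoroethyl member's; the difference comes to 2.8 kcal/mol, and the lower value belongs to the pentafluoroethyl member.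

The 4-cyanophenyl member's reaction energy in a conductor-like polarizable continuum model of acetonitrile amounts to -61.2 kcal/mol, the pentafluoroethyl member's to -64.3 kcal/mol: a difference of 3.1 kcal/mol, and the pentafluoroethyl member lies lower.

Subtracting the 4-cyanophenyl member's reaction energy from the pentafluoroethyl member's gives the energy of a formal exchange: the pentafluoroethyl member's reaction forwards, the 4-cyanophenyl member's backwards.

From the gas phase to the conductor-like model of acetonitrile, +4.6 kcal/mol is the shift of the 4-cyanophenyl member's reaction energy and +4.3 kcal/mol that of the pentafluoroethyl member's; the difference was -2.8 kcal/mol and becomes -3.1 kcal/mol: a change of 0.3 kcal/mol.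

From 175 reactions of this class 196 pairs were formed and counted: a pair's difference changes by a median of 0.6 kcal/mol, against 4.6 kcal/mol for a reaction energy alone, both as sizes; in eight pairs out of ten the change is 1.1 kcal/mol or less; for the 136 pairs that can be ranked in the gas phase, the ranking in the conductor-like model of acetonitrile is the same in 127, reversed in none and too close to call in 9; this pair was itself counted.

For a pair of the class that was not counted, take the difference as it stands in the gas phase and use that value in the conductor-like model of acetonitrile: eight pairs out of ten stay within 1.1 kcal/mol; the ranking is kept in 127 of 136 ranked pairs; for a single reaction energy the median shift is 4.6 kcal/mol, two times the difference's 0.6 kcal/mol or more; the accuracy of the continuum model is not what these counts test.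

Held against that rule, this pair's difference changes by 0.3 kcal/mol, within the rule's 1.1 kcal/mol; the ranking is the same both times: the pentafluoroethyl member lies lower in the gas phase and in the conductor-like model of acetonitrile.

How often such an estimate holds was counted on some computed cases of the class; for further cases it may hold less often.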